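What can be trusted before any energy appears? Only the drawing, so start there: `CN[CH:6]=[O:3].C[CH:9](C)[NH:7]O>>CN[CH:6]([O:3][CH:9](C)C)[NH:7]O`. C6 carries a hydrogen and a methylamino group beside its double bond to O3. N7 carries a hydrogen and a hydroxy group. C9 carries a hydrogen and two methyl groups and is bonded to N7. Now compare the two sides. On the right, C9 is bonded to O3, and C6 holds O3 and N7 by single bonds. So C9-N7 breaks, C9-O3 forms, N7-C6 forms and C6-O3 drops to a single bond, all in the same step. At the saddle point, C6, O3, C9 and N7 form a ring of four atoms.

What has to be known next? A barrier means little until its level is named, and so does the origin of its geometry. The saddle point and the minima on both sides were optimised at B3LYP-D3(BJ)/def2-SVP in gas phase, and every other level here is a single point on those geometries. Two questions stay open: how high is this saddle point, and how far does the figure depend on the level?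

The level is B3LYP-D3(BJ)/def2-SVP in the gas phase and the energies are given in electronic energy, unless something else is named; a barrier is counted from the separated molecules. The optimisation level itself yields a barrier of 64.5 kcal/mol in electronic energy above the separated molecules at B3LYP-D3(BJ)/def2-SVP in the gas phase. Does that figure survive a second look? With the dispersion term left off, single points on those geometries give a barrier of 70.8 kcal/mol in electronic energy above the separated molecules at B3LYP/def2-SVP//B3LYP-D3(BJ)/def2-SVP in the gas phase. A change of both functional and basis set comes next, and single points on the same geometries give a barrier of 73.6 kcal/mol in electronic energy above the separated molecules at M06-2X/def2-TZVP//B3LYP-D3(BJ)/def2-SVP in the gas phase.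

Three barriers are now in hand, so what separates them? Take the dispersion term to begin with. At B3LYP-D3(BJ)/def2-SVP, in electronic energy, the D3(BJ) dispersion term lowers the barrier, counted from the separated molecules, by 6.4 kcal/mol. And what separates the optimisation level from the third of the three? Set against B3LYP-D3(BJ)/def2-SVP, M06-2X/def2-TZVP//B3LYP-D3(BJ)/def2-SVP raises the barrier, counted from the separated molecules, by 9.1 kcal/mol, both in electronic energy in the gas phase.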